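Look at what sits on the reacting atoms in this drawing: `CCC[NH2+:5][BH3-:8].CC(C)(F)[CH:4]=[O:9]>>CCC[NH:5][BH2:8].CC(C)(F)[CH2:4][OH:9]`. The step drawn here, read from left to right, is a transfer of two hydrogens from an amine borane to a carbonyl group. What do you have on the left? One molecule is the amine borane, with a propyl group and H5 on N5, H8 on B8, a formal positive charge on N5 and a formal negative charge on B8. The other is an aldehyde: C4 carries the double bond to O9 and one hydrogen of its own, and next to C4 stands a carbon bearing a fluorine and two methyl groups. What do you have on the right? The amine borane has become a neutral molecule, with neither formal charge left on N5 or B8. The aldehyde has become a primary alcohol. Which bonds are new? H8-C4 forms at the carbon end of the old double bond, and H5-O9 forms at its oxygen end. Which bonds are gone? B8-H8 breaks, leaving two hydrogens on B8, and H5-N5 breaks, leaving one hydrogen on N5. What has happened at the aldehyde group itself? C4-O9 drops to a single bond, and C4 now carries two hydrogens. Everything here is at B3LYP-D3(BJ)/def2-SVP in the gas phase, the geometries and harmonic frequencies too; a reaction energy here is the product side's energy less the reactant side's, taken between the separate, relaxed molecules of the two sides; throughout this class two molecules become two others. A correction of +2.1 kcal/mol leads from this step's reaction energy of -25.1 kcal/mol in electronic energy to -23.0 kcal/mol with zero-point energy. Zero-point energy is what vibrations hold even at absolute zero: the correction is the product side's zero-point energy less the reactant side's. Across all classes, over 2,071 computed steps in which two molecules become two others (none larger than 23 non-hydrogen atoms), the correction has a median of +1.2 kcal/mol, and four in five lie between -0.2 kcal/mol and +1.8 kcal/mol; so a step of no known class is estimated by its electronic reaction energy plus 1.2 kcal/mol, with 1.4 kcal/mol as the margin. A step run backwards has the opposite correction, though, so that estimate holds only for steps like those counted. Narrowed to this class (296 counted steps) the median correction is +1.7 kcal/mol and four in five fall between +1.1 kcal/mol and +2.2 kcal/mol; this step lies inside that range. On a further step of the class the estimate of the reaction energy with zero-point energy is its electronic reaction energy plus 1.7 kcal/mol, give or take 0.6 kcal/mol, as far as that range reaches from the median; what the margin covers is the correction's spread, not the error of a reaction energy. On this step, by the count of molecules alone, -25.1 kcal/mol plus 1.2 kcal/mol gives -23.9 kcal/mol, 0.9 kcal/mol from the computed -23.0 kcal/mol: inside the count's margin of 1.4 kcal/mol. By the class's rule the estimate is -25.1 kcal/mol plus 1.7 kcal/mol, or -23.4 kcal/mol: a gap of 0.4 kcal/mol to the computed -23.0 kcal/mol, inside that rule's margin of 0.6 kcal/mol; here the class's rule comes nearer.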